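`F[C:3]1=[CH:8][CH:6]=[CH:7][C@H:4]1[SiH3:5]`

The fluorine atom sits on C3, a ring carbon doubly bonded to C8, and the silyl group sits on the neighbouring ring carbon C4, which also carries one hydrogen. C4 is the one saturated carbon of the reactant. The ring as drawn has five carbon atoms. The step is written as `F[C:3]1=[CH:8][CH:6]=[CH:7][C@H:4]1[SiH3:5]>>F[C@:3]1([SiH3:5])[CH:8]=[CH:6][CH:7]=[CH:4]1`. Si5-C3 forms and Si5-C4 breaks. C4-C7 and C8-C6 each rise to a double bond, while C3-C8 and C6-C7 each drop to a single bond. As drawn, from left to right, this step is a [1,5]-sigmatropic shift of a silyl group around a cyclopentadiene ring.

The forecaster pictured silicon bridging C3 and C4 at the saddle point. It reasoned that the large diffuse valence orbitals of silicon would make that bridge easy and should keep the barrier low. It expected the electron-poor C3 to accept the carbon-silicon bond less willingly, which would raise the barrier somewhat. The forecaster reasoned that fluorine would be better placed on the saturated carbon of the product than on a doubly bonded carbon. It expected a cost from putting fluorine and the silyl group on one carbon. It also expected the loss of the weak donation from the fluorine lone pair into the diene to count against the product. It concluded that the placing of fluorine would win and the step would run downhill.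

What remains is how high the saddle point lies and where the step ends. The level is ωB97M-V/def2-TZVP//B3LYP-D3(BJ)/def2-SVP in the gas phase and the energies are given in electronic energy, unless something else is named; a barrier is counted from the reactant at its lowest located minimum. The calculation gives the step an 18.2 kcal/mol barrier in electronic energy above the reactant at its lowest located minimum at ωB97M-V/def2-TZVP//B3LYP-D3(BJ)/def2-SVP in the gas phase. The blind forecast of 14.0 kcal/mol for the barrier in electronic energy above the reactant at its lowest located minimum at ωB97M-V/def2-TZVP//B3LYP-D3(BJ)/def2-SVP in the gas phase lies 4.2 kcal/mol under the calculated value.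

That number depends on where the count starts, and the path offers a second starting point of its own. From there the same saddle point stands at an 18.1 kcal/mol barrier in electronic energy above the minimum at the reactant end of the path at ωB97M-V/def2-TZVP//B3LYP-D3(BJ)/def2-SVP in the gas phase.

The next thing to vary is the level of theory, with the geometries kept. On the geometries optimised at B3LYP-D3(BJ)/def2-SVP, the saddle point's and those of the minima on both sides, the barrier in electronic energy above the reactant at its lowest located minimum in the gas phase comes to 19.8 kcal/mol at B3LYP-D3(BJ)/def2-SVP, 18.0 kcal/mol at M06-2X/6-31G(d), 17.9 kcal/mol at PBE0-D3(BJ)/def2-SVP, 20.5 kcal/mol at ωB97X-D/def2-SVP and 18.2 kcal/mol at ωB97M-V/def2-TZVP. Each of these values can be read against the level on which the geometries were optimised. For the first of them, going from B3LYP-D3(BJ)/def2-SVP to M06-2X/6-31G(d)//B3LYP-D3(BJ)/def2-SVP, in electronic energy in the gas phase, lowers the barrier, counted from the reactant at its lowest located minimum, by 1.8 kcal/mol. Likewise, going from B3LYP-D3(BJ)/def2-SVP to PBE0-D3(BJ)/def2-SVP//B3LYP-D3(BJ)/def2-SVP, in electronic energy in the gas phase, lowers the barrier, counted from the reactant at its lowest located minimum, by 2.0 kcal/mol. Finally, going from B3LYP-D3(BJ)/def2-SVP to ωB97X-D/def2-SVP//B3LYP-D3(BJ)/def2-SVP, in electronic energy in the gas phase, moves the barrier, counted from the reactant at its lowest located minimum, by 0.7 kcal/mol, which counts as about the same.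

The last question is where the step leads. The step has an 8.4 kcal/mol reaction energy in electronic energy between the minima at the two ends of the path at ωB97M-V/def2-TZVP//B3LYP-D3(BJ)/def2-SVP in the gas phase. It also has an 8.4 kcal/mol reaction energy in electronic energy between the separate, relaxed molecules of the two sides at ωB97M-V/def2-TZVP//B3LYP-D3(BJ)/def2-SVP in the gas phase. The blind forecast of -3.0 kcal/mol for the reaction energy in electronic energy between the separate, relaxed molecules of the two sides at ωB97M-V/def2-TZVP//B3LYP-D3(BJ)/def2-SVP in the gas phase lies 11.4 kcal/mol under the calculated value. The step ends with a 9.3 kcal/mol reaction energy in electronic energy between the minima at the two ends of the path at B3LYP-D3(BJ)/def2-SVP in the gas phase.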